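In `O=S(=O)(Oc1ccc([CH:11]=[O:3])cc1Br)c1ccc2ccccc2c1.C/[CH:2]=[CH:9]\[N:10]1CCC[C@H]1[C:5](=O)[OH:7]>>C[C@H:2]([C@@H:11](c1ccc(OS(=O)(=O)c2ccc3ccccc3c2)c(Br)c1)[OH:3])/[CH:9]=[N+:10]1\CCC[C@H]1[C:5](=O)[O-:7]` the bonds to make are C11-C2 and O3-H7, and the bond to break is H7-O7.

As drawn, the step is an addition of a proline enamine to an aldehyde.

What else differs between the two sides as drawn? In the reactants C11 is the aldehyde carbon, double-bonded to O3; C2 bears the methyl group and is double-bonded to C9, and C9 is bonded to N10; H7 is the acid hydrogen on O7. In the product C9-C2 drops to a single bond, N10-C9 rises to a double bond and O3-C11 drops to a single bond. N10 carries a positive formal charge and O7 a negative one.

How high is the barrier of this step? Is it one number, whichever kind of energy is used and whichever zero is taken?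

For the first answer, numbers mean electronic energy, gas phase, with barriers from the separated molecules, save where noted. Geometries and energies were computed with OrbMol v2, a neural network potential. In the calculation the step has a barrier of 2.2 kcal/mol in electronic energy above the separated molecules. Only one starting conformer was followed.

What does the kind of energy do to that figure? Free energy (298 K, 1 atm, low modes after Grimme) in place of electronic energy raises the barrier, counted from the separated molecules, by 17.4 kcal/mol. Most of that rise is the price of joining two freely moving molecules into one. The saddle point then carries a barrier of 19.6 kcal/mol in free energy above the separated molecules. The treatment of low modes after Grimme places the entropy of each vibration between that of a harmonic oscillator and that of a free rotor, the softer vibrations nearer the rotor, while zero-point energy and enthalpy stay harmonic.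

Which zero does the count use? The two reactants offer a second one. Back in electronic energy, the same saddle point has a barrier of 15.5 kcal/mol in electronic energy above the complex of the two partners. Counted from the complex of the two partners the barrier in electronic energy is 13.3 kcal/mol higher than counted from the separated molecules. The free-energy counterpart is a barrier of 16.7 kcal/mol in free energy above the complex of the two partners.

Where does the step lead? The step has a reaction energy of 2.9 kcal/mol in electronic energy between the minima at the two ends of the path (a count from the complex of the reactants, not from the separated molecules). The potential was trained to reproduce ωB97M-V/def2-TZVPD results. The energy of the saddle point was lowered by three tenths of a kcal/mol, a correction fitted to DFT on steps of this kind.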